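`COc1cccc([C@H:5]([CH:6]=[CH2:8])[O:1][C:9](C(Cl)(Cl)Cl)=[NH:4])c1`

Let us name the two bonds to watch, N4-C8 and O1-C5, and find them in the reaction as drawn: `COc1cccc([C@H:5]([CH:6]=[CH2:8])[O:1][C:9](C(Cl)(Cl)Cl)=[NH:4])c1>>COc1cccc(/[CH:5]=[CH:6]\[CH2:8][NH:4][C:9](C(Cl)(Cl)Cl)=[O:1])c1`.

As drawn, from left to right, this step is a [3,3]-sigmatropic rearrangement of an allylic imidate to an amide (the Overman type).

What does the reactant look like around these bonds? C5 is a stereocentre. It carries one hydrogen, O1, a vinyl group made of C6 and C8, and a benzene ring with a methoxy group meta to C5. O1 is joined to C9, and C9 bears the trichloromethyl group and a double bond to N4. N4 carries one hydrogen, and C8 is the terminal methylene carbon of the vinyl group.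

Which bonds change, then? N4-C8 forms and O1-C5 breaks. In the same step, C9-O1 rises to a double bond, N4-C9 drops to a single bond, C5-C6 rises to a double bond, and C6-C8 drops to a single bond. At the saddle point, O1, C5, C6, C8, N4 and C9 form a ring of six atoms, in a chair.

What is new in the product? C9 is now an amide carbonyl carbon, and its nitrogen, N4, is attached to C8, a methylene carbon. C5 has lost its stereocentre and bears the benzene ring across the new double bond, on the same side as C8.

The two barriers told here count from the reactant at its lowest located minimum; in this class one molecule passes through the saddle point; all at B3LYP-D3(BJ)/def2-SVP in the gas phase, the geometries and harmonic frequencies too.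

The energy that vibrations keep at absolute zero, the zero-point energy, differs between starting point and saddle point: that difference is added to the electronic barrier.

This step has an electronic barrier of 29.3 kcal/mol; with zero-point energy it stands at 28.2 kcal/mol: a correction of -1.1 kcal/mol.

226 of this class's steps give a median correction of -1.2 kcal/mol; their middle four fifths span -1.7 kcal/mol to -0.9 kcal/mol; the step told here lies inside that range.

An estimate for a further step of the class: its electronic barrier with 1.2 kcal/mol taken off, give or take 0.5 kcal/mol; at least four counted steps in five bear that out.

The rule's answer for this step is 28.1 kcal/mol, the calculated barrier 28.2 kcal/mol; they part by 0.1 kcal/mol: inside the margin. B3LYP-D3(BJ)/def2-SVP puts this step's electronic barrier too low: on the same geometries ωB97M-V/def2-TZVP gives 36.4 kcal/mol.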